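For the step `COC(=O)O[C@@H]1C[C@H:2]2[CH:1]=[CH:3][C@:4]1(C(=O)OC)[C:6](=O)[O:9]2>>COC(=O)O[C@@H]1C[CH:2]=[CH:1][CH:3]=[C:4]1C(=O)OC.O=[C:6]=[O:9]`, which bonds change, how high is the barrier, and in what order do the bonds go?

No bond has to be made between atoms that were apart; two bonds have to be broken, C4-C6 and C2-O9. The reactant `COC(=O)O[C@@H]1C[C@H:2]2[CH:1]=[CH:3][C@:4]1(C(=O)OC)[C:6](=O)[O:9]2` is built on a six-membered carbon ring, spanned by a lactone bridge. That bridge runs from C4 through C6 and O9 to C2, and C6 carries a carbonyl oxygen as well. In the ring, C1 and C3 are joined by a double bond, C1 sits next to C2, and C3 sits next to C4. C4 bears the methyl ester group, and the ring carbon on its other side bears the methyl carbonate group; the drawing leaves both groups untouched. With C4-C6 and C2-O9 broken, C6 departs with O9 and its carbonyl oxygen as `O=[C:6]=[O:9]`, and the ring remains as `COC(=O)O[C@@H]1C[CH:2]=[CH:1][CH:3]=[C:4]1C(=O)OC`. In the ring, C4-C3 rises to a double bond, C1-C2 rises to a double bond, and C3-C1 drops to a single bond. In the bridge, O9-C6 rises to a double bond. As drawn, from left to right, this step is a retro-Diels-Alder loss of carbon dioxide from the bicyclic adduct of a 2-pyrone and an alkene.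

Three things are open for the path: where the transition state lies, how high it stands, and how the two breaking bonds share out the change. Barriers are counted from the minimum at the reactant end of the path; unless something else is named they are given in electronic energy, in the gas phase, at B3LYP-D3(BJ)/def2-SVP. Throughout, charges are IAO charges and bond orders are Wiberg bond orders in the IAO basis.

The two bonds to look at are C4-C6 and C2-O9: 4% into the stretch of the path in which the bonds change, the electronic energy at B3LYP-D3(BJ)/def2-SVP in the gas phase stands at 7.3 kcal/mol above the minimum at the reactant end of the path; C4-C6 is 1.56 Å long (bond order 0.87), C2-O9 is 1.62 Å long (0.81).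

Where does the transition state lie? The transition state comes at 51% of the stretch of the path in which the bonds change, and judged by how far the bond changes have come, the transition state is central.

How high does it stand? The climb to it comes out as a 28.6 kcal/mol barrier in electronic energy above the minimum at the reactant end of the path at B3LYP-D3(BJ)/def2-SVP in the gas phase. Beside that value stands a 35.3 kcal/mol barrier in electronic energy above the minimum at the reactant end of the path at ωB97M-V/def2-TZVP//B3LYP-D3(BJ)/def2-SVP in the gas phase.

Do C4-C6 and C2-O9 change together or one after the other? Along the path C4-C6 lags behind C2-O9. C2-O9 is further along than C4-C6 at the transition state. In figures, C2-O9 is half changed at 40% of the stretch of the path in which the bonds change, and C4-C6 is half changed at 56% of that stretch. The path has a single stage.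

C4-C6 and C2-O9 are again the bonds to look at: 97% into the stretch of the path in which the bonds change, the electronic energy at B3LYP-D3(BJ)/def2-SVP in the gas phase stands at 7.6 kcal/mol above the minimum at the reactant end of the path; C4-C6 is 2.38 Å long (bond order 0.08), C2-O9 is 2.42 Å long (0.03). At 97% of that stretch the path is not yet at its end: the energy there lies 20.3 kcal/mol above the minimum at the product end of the path. The step has a reaction energy in electronic energy between the minima at the two ends of the path at B3LYP-D3(BJ)/def2-SVP in the gas phase that comes to -12.7 kcal/mol.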